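`C=C/[CH:8]=[N+:9](/C)[O-:6].CO[C:5](C)=[CH2:7]>>C=C[C@H:8]1[N:9](C)[O:6][CH2:7][C@:5]1(C)OC`

`C=C/[CH:8]=[N+:9](/C)[O-:6].C[C:5](C(F)(F)F)=[CH2:7]>>C=C[C@H:8]1[N:9](C)[O:6][CH2:7][C@:5]1(C)C(F)(F)F`

One class holds both reactions shown: taken from left to right as drawn, either one is a 1,3-dipolar cycloaddition of a nitrone to an alkene.

The same nitrone stands on the left-hand side of the methoxy member and of the trifluoromethyl member: C8 carries a vinyl group and is double-bonded to N9, which carries a methyl group and O6. N9 has a formal positive charge and O6 a formal negative charge. The partner on that side is an alkene with a methylene end, C7, double-bonded to C5, and C5 bears a methyl group beside the group that varies. The right-hand side of each reaction holds one molecule, with a five-membered ring of C8, N9, O6, C7 and C5 and with no formal charges. Two bonds are new there: C8-C5 forms between the nitrone carbon and the substituted alkene carbon, and O6-C7 forms between the oxygen and the methylene end. C8-N9 drops to a single bond, and C5-C7 drops to a single bond; each of these two atom pairs keeps one bond. The one group changed from member to member stands on C5: methoxy in the methoxy member, trifluoromethyl in the trifluoromethyl member. On both sides it sits directly on this atom, one whose bonds change: an alkene carbon on the left-hand side, a ring carbon bonded to C8 and C7 on the right-hand side.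

For both members the reaction energy is taken between the separate, relaxed molecules of the two sides, right-hand side less left-hand side; what is compared throughout is the electronic reaction energy in the gas phase; lower means more negative or less positive, and a lower member is named only where the two differ by more than 1.0 kcal/mol; reactants and products keep the structures optimised at B3LYP-D3(BJ)/def2-SVP, at whichever level their energy is computed.

The methoxy member's reaction energy at M06-2X/def2-TZVP amounts to -18.4 kcal/mol, the trifluoromethyl member's to -25.4 kcal/mol, so that the trifluoromethyl member lies 7.0 kcal/mol lower.

For the reaction energy at ωB97M-V/def2-TZVP the calculation returns -20.5 kcal/mol for the methoxy member and -27.6 kcal/mol for the trifluoromethyl member; the two differ by 7.1 kcal/mol, with the trifluoromethyl member the lower.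

Run the trifluoromethyl member's reaction forwards and the methoxy member's backwards, on paper: the energy of that exchange is the trifluoromethyl member's reaction energy less the methoxy member's.

The step from M06-2X/def2-TZVP to ωB97M-V/def2-TZVP changes the reaction energy of the methoxy member by -2.1 kcal/mol and that of the trifluoromethyl member by -2.2 kcal/mol; the difference was -7.0 kcal/mol and becomes -7.1 kcal/mol: a change of 0.1 kcal/mol.

For 534 counted pairs from 643 reactions of the class, one reaction energy shifts by 1.7 kcal/mol and a pair's difference by 0.3 kcal/mol (median sizes); in eight pairs out of ten the difference changes by 0.6 kcal/mol at most; a lower member can be named at M06-2X/def2-TZVP in 381 pairs: at ωB97M-V/def2-TZVP the same member is lower in 357, the other in none, and the call is too close in 24; this pair is one of the pairs counted for the class.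

If a further pair from the class is to be judged, no correction is applied: the difference at M06-2X/def2-TZVP is taken over at ωB97M-V/def2-TZVP, and eight times out of ten that misses by 0.6 kcal/mol or less; in 357 of the 381 ranked pairs the lower member stays the same; one reaction energy alone shifts by 1.7 kcal/mol in the median, at least double the 0.3 kcal/mol of a difference; what is measured is the change of level, not the error of either level.

This pair's own difference changes by 0.1 kcal/mol between the two settings, within the rule's 0.6 kcal/mol; and the trifluoromethyl member keeps the lower reaction energy from M06-2X/def2-TZVP to ωB97M-V/def2-TZVP.

How often such an estimate holds was counted on some computed cases of the class; for further cases it may hold less often.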